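How high is the climb from this open-chain species to its ring, and how much of the new bond stands at the top?

The step is drawn as `CC(=O)[C-:1]([N+:3](CC(C)C)=[CH2:8])[C:7](C)=[O:6]>>CC(=O)[C:1]1=[C:7](C)[O:6][CH2:8][N:3]1CC(C)C`.

The step drawn here, read from left to right, is a ring closure of an acyl azomethine ylide to a 4-oxazoline.

Which groups sit on the reacting atoms? C1 bears the formal negative charge and has three neighbours: the nitrogen N3, the carbonyl carbon C7 with its methyl group, and the carbonyl carbon of a second acetyl group. N3 bears the formal positive charge, an isobutyl group and a double bond to the methylene carbon C8. O6 is the oxygen on C7.

Which bonds have to change? One bond forms, C8-O6. The product holds a five-membered ring. In the drawing, N3-C8 drops to a single bond, C7-O6 drops to a single bond, and C1-C7 rises to a double bond. Does the new bond run ahead of these changes, or do they all move at once? And where on the path does the saddle point lie?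

How long is the new bond at the saddle point? The optimised structure has C8-O6 at 2.03 Å at the transition state, and the finished ring has C8-O6 at 1.45 Å at the product end of the path.

How far has that bond come? Here charges are IAO charges and bond orders are Wiberg bond orders in the IAO basis, at B3LYP-D3(BJ)/def2-SVP. C8-O6 has covered 32% of the way to its product bond order at the transition state, and the same structure shows C8-O6 with a bond order of 0.36.

And the bonds that shift in the drawing? The saddle point holds N3-C8 with a bond order of 1.46, C7-O6 with a bond order of 1.46 and C1-C7 with a bond order of 1.32.

Where does that place the saddle point? The transition state is early. And how do the changes run along the path? Along the path the bonds change in one stage.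

What happens to the charges on the two atoms that meet? O6 carries -0.49 e on O6 at the reactant end of the path and then -0.44 e on O6 at the transition state. C8 carries -0.09 e on C8 at the reactant end of the path and then -0.02 e on C8 at the transition state.

That leaves the energies of the step. For these, what follows is electronic energy at B3LYP-D3(BJ)/def2-TZVP on geometries from B3LYP-D3(BJ)/def2-SVP in the gas phase wherever nothing else is named, with each barrier counted from the minimum at the reactant end of the path.

How high is the climb? The calculation puts it at a barrier of 2.3 kcal/mol in electronic energy above the minimum at the reactant end of the path at B3LYP-D3(BJ)/def2-TZVP//B3LYP-D3(BJ)/def2-SVP in the gas phase.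

Where does the step end? The ring closure comes out with a -8.3 kcal/mol reaction energy in electronic energy between the minima at the two ends of the path at B3LYP-D3(BJ)/def2-TZVP//B3LYP-D3(BJ)/def2-SVP in the gas phase.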